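`CCC[C:8]#[N+:6][S-:7].C1CC1[CH:2]=[CH2:3]>>CCC[C:8]1=[N:6][S:7][CH2:3][C@H:2]1C1CC1`

`COC(=O)C[C:8]#[N+:6][S-:7].C1CC1[CH:2]=[CH2:3]>>COC(=O)C[C:8]1=[N:6][S:7][CH2:3][C@@H:2]1C1CC1`

Each of the two reactions drawn here, read from left to right, is a 1,3-dipolar cycloaddition of a nitrile sulfide to an alkene.

Common to both reactions is the alkene partner, a cyclopropane ring carrying a vinyl group: C2 is the alkene carbon attached to the ring, and C3 is the terminal methylene carbon. Common too is the reacting chain of the nitrile sulfide, C8, N6 and S7, in which C8 is triple-bonded to N6, N6 carries the formal positive charge and S7 the formal negative charge. In the propyl member and the (methoxycarbonyl)methyl member alike, two bonds form, C8-C2 and S7-C3, and no bond is drawn as breaking outright. The C8-N6 triple bond becomes a double bond, and the C2-C3 double bond drops to a single bond. The one group that is changed is the substituent on C8, an atom that gains a bond: a propyl group in the propyl member, and in the (methoxycarbonyl)methyl member a methylene carbon that joins C8 to the ester group. Each product is a neutral five-membered ring of three carbons, one nitrogen and one sulfur. In it, C8 keeps its substituent, and C2 carries the intact cyclopropyl ring.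

For either member a barrier is the height above the separated molecules; no structure is optimised anew for either level: the geometries are those of B3LYP-D3(BJ)/def2-SVP; the numbers compared are electronic energies in the gas phase; gaps of 1.0 kcal/mol or less are left uncalled.

The propyl member comes to a barrier of 6.7 kcal/mol at B3LYP-D3(BJ)/def2-SVP, the (methoxycarbonyl)methyl member to one of 4.0 kcal/mol; the gap is 2.7 kcal/mol, and the lower barrier is the (methoxycarbonyl)methyl member's.

The propyl member's barrier stands at 11.1 kcal/mol and the (methoxycarbonyl)methyl member's at 8.7 kcal/mol at ωB97M-V/def2-TZVP, a gap of 2.4 kcal/mol with the (methoxycarbonyl)methyl member as the lower.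

Set against B3LYP-D3(BJ)/def2-SVP, ωB97M-V/def2-TZVP moves the propyl member's barrier by +4.4 kcal/mol and the (methoxycarbonyl)methyl member's by +4.7 kcal/mol; the (methoxycarbonyl)methyl member's barrier less the propyl member's makes a gap of -2.7 kcal/mol before the change and of -2.4 kcal/mol after, a move of 0.3 kcal/mol.

With 522 pairs of 364 reactions of this class counted, the same change of level moves a barrier by 5.1 kcal/mol in the median and a pair's gap by 0.4 kcal/mol, sizes without sign; eight of ten gaps move by 0.8 kcal/mol or less; where the gap is called at B3LYP-D3(BJ)/def2-SVP, in 284 pairs, the order holds at ωB97M-V/def2-TZVP in 243, turns in none and is too close to call in 41; the count holds this pair too.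

Should a further pair of this class come up, what the gap is at B3LYP-D3(BJ)/def2-SVP serves as the estimate at ωB97M-V/def2-TZVP, and 0.8 kcal/mol is what eight of ten keep within; a barrier by itself moves by 5.1 kcal/mol in the median, at least twice as far as a gap (0.4 kcal/mol); these numbers are on the change of level alone, not on how true either level is.

Here the gap moves by 0.3 kcal/mol and so lies within the 0.8 kcal/mol that eight of ten keep; the (methoxycarbonyl)methyl member has the lower barrier at B3LYP-D3(BJ)/def2-SVP and at ωB97M-V/def2-TZVP alike: the order holds.

How often such an estimate holds was counted on some computed cases of the class; for further cases it may hold less often.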